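A: How much does the barrier of `CC(C)(CC#N)[c:7]1[n:6][s:2][c:4](=O)[o:9]1>>CC(C)(CC#N)[C:7]#[N+:6][S-:2].O=[C:4]=[O:9]` depend on the group carried by the side chain, cyanomethyl here or propanoyl in `CCC(=O)C(C)(C)c1nsc(=O)o1`?

B: Where exactly does that group sit?

A: On the carbon bonded to C7, beside two methyl groups. It stands on no reacting atom. The carbon that bears it is next to C7, and C7 loses its bond to O9.

B: And the other breaking bond?

A: S2-C4 breaks in the same step, and neither S2 nor C4 is bonded to C7. The ring opens into a chain through C7, N6 and S2, and C4 departs with O9 as carbon dioxide.

B: Two questions, then. Does the barrier shift with the group at all? And does the change show at C7-O9, the bond beside it, or does it reach S2-C4 as well?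

A: Energies come first. What follows is electronic energy at ωB97M-V/def2-TZVP on geometries from B3LYP-D3(BJ)/def2-SVP in the gas phase wherever nothing else is named, with each barrier counted from the reactant at its lowest located minimum. In the calculation, from the propanoyl member to the cyanomethyl member the barrier in electronic energy above the reactant at its lowest located minimum at ωB97M-V/def2-TZVP//B3LYP-D3(BJ)/def2-SVP in the gas phase goes up by 1.8 kcal/mol, from 38.6 kcal/mol to 40.4 kcal/mol.

B: Now the two transition states. What do C7-O9 and then S2-C4 look like there?

A: The bond orders are of Wiberg's kind, in the IAO basis and the charges are IAO charges, at B3LYP-D3(BJ)/def2-SVP. The two members are about the same in the share of its change in bond order that C7-O9 has made, the share of its change in bond order that S2-C4 has made, the charge on C7, the charge on S2, the charge on C4 and the charge on O9, all at the transition state.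

B: And within each member, which of the two bonds has moved on further?

A: Start with the propanoyl member: at the transition state of the propanoyl member, C7-O9 is further along than S2-C4. Turning to the cyanomethyl member, at the transition state of the cyanomethyl member, S2-C4 is less advanced than C7-O9.

B: Where along the path do they stand?

A: The transition state is late in both members.

B: And where does the step end, once the two products have separated?

A: For the separated products, the calculation has it that the reaction energy in electronic energy between the separate, relaxed molecules of the two sides at ωB97M-V/def2-TZVP//B3LYP-D3(BJ)/def2-SVP in the gas phase for the cyanomethyl member, 23.9 kcal/mol, is higher than that for the propanoyl member, 22.1 kcal/mol.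

B: Last, the barrier at the level of the geometries?

A: In that calculation, the barrier in electronic energy above the reactant at its lowest located minimum at B3LYP-D3(BJ)/def2-SVP in the gas phase for the cyanomethyl member, 33.6 kcal/mol, is higher than that for the propanoyl member, 31.9 kcal/mol.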